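Groups at the reacting atoms, read off the drawing: `N#CC[N:3]=[N+:1]=[N-:6].N#C[C:2]#[CH:8]>>N#CC[n:3]1[n:1][n:6][c:2](C#N)[cH:8]1`. The step drawn here, read from left to right, is a 1,3-dipolar cycloaddition of an azide to an alkyne.

The azide is `N#CC[N:3]=[N+:1]=[N-:6]`, an open chain of three nitrogens in the order N3, N1, N6. N3 carries a methylene group, and that methylene carries a cyano group, so the substituent on N3 is cyanomethyl. N1, in the middle, has the formal plus charge. N6, at the end, has the formal minus charge and bears no substituent.

The alkyne is `N#C[C:2]#[CH:8]`, and its two reacting atoms are C2 and C8. C2 bears a cyano group and C8 bears one hydrogen, so the two ends of the triple bond carry different groups.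

Two bonds form, both between the two molecules. N3-C8 forms, joining the substituted end of the azide to the hydrogen-bearing end of the alkyne. N6-C2 forms, joining the bare end of the azide to the carbon with the cyano group. Three further bonds stay in place as ring bonds: N3-N1 and N1-N6, drawn double in the azide, and C8-C2, drawn triple in the alkyne. As drawn, nothing breaks.

The product is `N#CC[n:3]1[cH:8][c:2](C#N)[n:6][n:1]1`. What is new in it is a five-membered ring of N3, N1, N6, C2 and C8. In that ring N3 bears the cyanomethyl group, C2 bears the cyano group, C8 bears its hydrogen, and N1 and N6 carry no formal charge. Both cyano groups and the methylene carbon are drawn the same on each side of the arrow.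

Counted from the separated molecules; in this class two molecules meet at the saddle point; all at B3LYP-D3(BJ)/def2-SVP, geometries and harmonic frequencies too, as ideal gases at 298.15 K and 1 atm each. A Gibbs free energy of activation adds to the electronic barrier the changes in zero-point energy, thermal enthalpy and, times minus the temperature, entropy. 13.4 kcal/mol in electronic energy, 24.6 kcal/mol in free energy: a correction of +11.2 kcal/mol. The entropy term alone comes to +11.1 kcal/mol: at the saddle point two molecules move as one unit, and free motion has turned into vibration. Over 132 counted reactions of the class: a median of +12.4 kcal/mol, +11.5 kcal/mol to +14.1 kcal/mol for four in five; here it lies under that range. For a further reaction of the class: its electronic barrier plus 12.4 kcal/mol, margin 1.7 kcal/mol: enough in at least four of five counted reactions. Here: 13.4 kcal/mol plus 12.4 kcal/mol makes 25.8 kcal/mol, against 24.6 kcal/mol computed: 1.2 kcal/mol apart, inside the margin; the margin is the longer of that range's two sides from the median, so a reaction beyond the end nearer the median can still lie inside it.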